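The question is what "the barrier" of this step means, given that one saddle point can be quoted as several numbers. In `CO[c:7]1o[cH:5][cH:3][cH:1]1`, C7 carries a methoxy group and the ring oxygen, while C5 carries a hydrogen and the same ring oxygen. In `COC(OC)[CH:8]=[O:4]`, C8 is the aldehyde carbon, double-bonded to O4 and bearing the dimethoxymethyl group. The step as drawn is `CO[c:7]1o[cH:5][cH:3][cH:1]1.COC(OC)[CH:8]=[O:4]>>COC(OC)[C@@H:8]1[C@H:5]2O[C@:7](OC)([CH:1]=[CH:3]2)[O:4]1`.

As drawn, from left to right, this step is a hetero-Diels-Alder reaction of a diene with a heterodienophile.

C5-C8 and C7-O4 form as new bonds. C8-O4 drops to a single bond, C3-C1 rises to a double bond, and C5-C3 and C1-C7 each drop to a single bond. The saddle point between the two sides is endo, with the dimethoxymethyl group as the reference, and its reacting atoms form a ring of six atoms. How high is that saddle point, and how far does the figure move with the kind of energy, the level and the medium?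

Unless something else is named, an energy here is an electronic energy at ωB97M-V/def2-TZVP on geometries from B3LYP-D3(BJ)/def2-SVP in the gas phase and a barrier is counted from the separated molecules. On that footing the calculation arrives at a barrier that comes to 10.7 kcal/mol above the separated molecules, in electronic energy at ωB97M-V/def2-TZVP//B3LYP-D3(BJ)/def2-SVP in the gas phase.

Next comes the kind of energy. The zero-point correction brings a barrier that comes to 12.5 kcal/mol above the separated molecules, in electronic energy with zero-point energy at ωB97M-V/def2-TZVP//B3LYP-D3(BJ)/def2-SVP in the gas phase. Enthalpy brings a barrier that comes to 11.6 kcal/mol above the separated molecules, in enthalpy at ωB97M-V/def2-TZVP//B3LYP-D3(BJ)/def2-SVP in the gas phase. The free energy of activation is the free energy of the saddle point minus that of the separated molecules in the same standard state. The first free-energy figure is a barrier that comes to 26.3 kcal/mol above the separated molecules, in free energy (harmonic, 1 atm) at ωB97M-V/def2-TZVP//B3LYP-D3(BJ)/def2-SVP in the gas phase. Its low-mode counterpart is a barrier that comes to 26.8 kcal/mol above the separated molecules, in free energy (low modes after Grimme, 1 atm) at ωB97M-V/def2-TZVP//B3LYP-D3(BJ)/def2-SVP in the gas phase. Changing the standard state leads to a barrier that comes to 24.4 kcal/mol above the separated molecules, in free energy (harmonic, 1 M) at ωB97M-V/def2-TZVP//B3LYP-D3(BJ)/def2-SVP in the gas phase. The low-mode counterpart of that figure is a barrier that comes to 24.9 kcal/mol above the separated molecules, in free energy (low modes after Grimme, 1 M) at ωB97M-V/def2-TZVP//B3LYP-D3(BJ)/def2-SVP in the gas phase.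

What do other levels give on the same geometries? With the saddle point and the minima on both sides kept as optimised at B3LYP-D3(BJ)/def2-SVP, the barrier in electronic energy above the separated molecules in the gas phase comes to 8.3 kcal/mol at B3LYP-D3(BJ)/def2-SVP, 14.5 kcal/mol at B3LYP/6-31G(d), 10.9 kcal/mol at M06-2X/6-311+G(d,p), 10.0 kcal/mol at ωB97X-D/def2-SVP and 10.7 kcal/mol at ωB97M-V/def2-TZVP. Three of these values can also be read as shifts. In the first, set against B3LYP-D3(BJ)/def2-SVP, B3LYP/6-31G(d)//B3LYP-D3(BJ)/def2-SVP raises the barrier, counted from the separated molecules, by 6.2 kcal/mol; both barriers are in electronic energy in the gas phase. In the second, set against B3LYP-D3(BJ)/def2-SVP, M06-2X/6-311+G(d,p)//B3LYP-D3(BJ)/def2-SVP raises the barrier, counted from the separated molecules, by 2.6 kcal/mol; both barriers are in electronic energy in the gas phase. In the third, set against B3LYP-D3(BJ)/def2-SVP, ωB97X-D/def2-SVP//B3LYP-D3(BJ)/def2-SVP raises the barrier, counted from the separated molecules, by 1.7 kcal/mol; both barriers are in electronic energy in the gas phase.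

Last comes the medium, in four continuum settings. The first two share a solvent. Here going from the gas phase to a conductor-like polarizable continuum model of acetonitrile at B3LYP-D3(BJ)/def2-SVP, in electronic energy, moves the barrier, counted from the separated molecules, by 0.4 kcal/mol: the two values count as about the same. Likewise, going from the gas phase to the SMD (solvation model based on density) continuum model of acetonitrile at B3LYP-D3(BJ)/def2-SVP, in electronic energy, moves the barrier, counted from the separated molecules, by 0.6 kcal/mol: the two values count as about the same. The other two share a second solvent. Here going from the gas phase to a conductor-like polarizable continuum model of toluene at B3LYP-D3(BJ)/def2-SVP, in electronic energy, moves the barrier, counted from the separated molecules, by 0.2 kcal/mol: the two values count as about the same. Likewise, going from the gas phase to the SMD (solvation model based on density) continuum model of toluene at B3LYP-D3(BJ)/def2-SVP, in electronic energy, moves the barrier, counted from the separated molecules, by 0.5 kcal/mol: the two values count as about the same.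

That leaves the place where the step leads. The step has a reaction energy of 1.4 kcal/mol between the minima at the two ends of the path, in electronic energy at B3LYP-D3(BJ)/def2-SVP in the gas phase. The path shows a reaction energy of -5.7 kcal/mol between the minima at the two ends of the path, in electronic energy at ωB97M-V/def2-TZVP//B3LYP-D3(BJ)/def2-SVP in the gas phase.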